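Let us start with what stands on the board. The reactant is `CC(C)=C(O)C(N)O`, with labels `C[C:9](C)=[C:6](O)[CH:7](N)[OH:3]`. C9 carries two methyl groups and is drawn with a double bond to C6. C6 bears a hydroxyl group. C7, next to it, bears an amino group, one hydrogen and the hydroxyl oxygen O3. The product is `C[C:9](C)([OH:3])/[C:6](O)=[CH:7]/N`, where O3 sits on C9 and the amino group stands on a carbon of the double bond.

Which bonds have to change? C7-O3 breaks. C9-O3 forms. C9-C6 drops to a single bond. C6-C7 rises to a double bond. The reacting atoms C9, C6, C7 and O3 form a ring of four atoms at the transition state, so the hydroxyl group walks from one end of a three-carbon unit to the other end.

Before we look at any number, here is what a forecaster made of the bare structures. The forecaster reasoned that a single oxygen bridging the two end carbons overlaps poorly with them, so the path should take on ion-pair character. It reasoned that the lone pair of the amino group could push the hydroxyl group out at C7. The forecaster thought that the hydroxyl group on C6 would help carry the positive charge (a mistake, since C6 is the middle carbon of the allyl unit and resonance puts the charge on C7, C9 and the nitrogen), and that C9 with its two methyl groups would tolerate charge as well. The forecaster expected C7-O3 to go before C9-O3. From that gap in timing it expected a region of ion-pair kind beyond the one saddle point, a path that would run in two stages. The forecaster judged reactant and product to be alike in stability, so the transition state should be central. For the barrier it reasoned that separating charge without a solvent would cost energy, and that the donor groups should temper the cost.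

Now we walk the path from the reactant end. We write two conventions in the corner of the board. One is that the charges are IAO charges and the bond orders are of Wiberg's kind, in the IAO basis. Also, the level is B3LYP-D3(BJ)/def2-SVP in the gas phase and the energies are given in electronic energy, unless something else is named; a barrier is counted from the minimum at the reactant end of the path.

Where do the two bonds to O3 stand close to the top? In the calculation, 49% into the stretch of the path in which the bonds change, the electronic energy at B3LYP-D3(BJ)/def2-SVP in the gas phase stands at 55.3 kcal/mol above the minimum at the reactant end of the path; C9-O3 is 2.28 Å long (bond order 0.24), C7-O3 is 2.23 Å long (0.31). The top itself: the transition state comes at 52% of the stretch of the path in which the bonds change. On its position, the blind forecast that the transition state would be central holds: judged by how far the bond changes have come, the transition state is central.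

Next we look at O3 on the product side of the top, and ask what each of its two carbon partners still has of it. There, 74% into the stretch of the path in which the bonds change, the electronic energy at B3LYP-D3(BJ)/def2-SVP in the gas phase stands at 44.4 kcal/mol above the minimum at the reactant end of the path; C9-O3 is 1.95 Å long (bond order 0.59), C7-O3 is 2.41 Å long (0.10).

Do the two bonds to oxygen change one after the other? The blind forecast that C7-O3 would change before C9-O3 along the path holds: along the path C9-O3 lags behind C7-O3. And the shape of the whole walk: the forecast that the path would run in two stages does not hold: the path has a single stage.

What remains is the height of the climb. The path's own level yields a barrier in electronic energy above the minimum at the reactant end of the path at B3LYP-D3(BJ)/def2-SVP in the gas phase that comes to 55.5 kcal/mol. A single-point energy on the same geometries shows a barrier in electronic energy above the minimum at the reactant end of the path at ωB97M-V/def2-TZVP//B3LYP-D3(BJ)/def2-SVP in the gas phase that comes to 55.3 kcal/mol. As for the height, the blind forecast of 34.0 kcal/mol for the barrier in electronic energy above the minimum at the reactant end of the path at B3LYP-D3(BJ)/def2-SVP in the gas phase lies 21.5 kcal/mol under the calculated value.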